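Reading `FC(F)(F)c1cccc(C[C:5]#[CH:2])c1.C[S:3][OH:8]>>C[S@@:3]([C:5](Cc1cccc(C(F)(F)F)c1)=[CH2:2])=[O:8]` for what has to be made and broken: C2-H8 and C5-S3 form, O8-H8 breaks. The step drawn here, read from left to right, is a syn addition of a sulfenic acid to an alkyne over five centres, giving the vinyl sulfoxide.

Left side, the alkyne first. C2 is the end carbon and carries its own hydrogen. C5 is the inner carbon and carries a methylene group. That methylene links to a benzene ring, and a trifluoromethyl group stands meta to it on the ring. The partner is a sulfenic acid: S3 bears a methyl group and O8, and O8 bears H8.

The right side is one molecule. H8 passes from O8 to C2, which then carries two hydrogens and forms a methylene end. The sulfur lands on C5, the carbon bearing the benzylic methylene, and C5 ends with three neighbours: C2, that methylene carbon and S3. C2-C5 is drawn triple in the alkyne and double in the product. With two hydrogens on C2, the drawing shows no alkene geometry.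

S3 in the product is bonded to its methyl group, to C5 and to O8. The sulfur-oxygen link, single in the acid, is drawn double in the sulfoxide, and O8 has S3 as its one neighbour. The three groups on S3 are all different, and the product is drawn with a defined configuration at that sulfur. The acid has no such centre as drawn.

Both levels are run on one set of geometries, from B3LYP-D3(BJ)/def2-SVP; the comparison is of electronic energies in the gas phase; reaction energies are differences between the separate, relaxed molecules of the two sides. The reaction energy of this step is -29.1 kcal/mol at M06-2X/def2-TZVP, -32.2 kcal/mol at ωB97M-V/def2-TZVP, a shift of -3.1 kcal/mol. Within the class, over 289 counted steps, the median shift is -2.9 kcal/mol and eight of ten fall between -3.4 kcal/mol and -2.6 kcal/mol; this step is among those counted and lies inside that span. For a further step of this class, the reaction energy at ωB97M-V/def2-TZVP is estimated as the one at M06-2X/def2-TZVP less 2.9 kcal/mol, give or take 0.5 kcal/mol, that span's farthest reach from its median; the margin is on the shift between the two levels alone, not on how accurate either level is. Applied to this step, the rule turns -29.1 kcal/mol into -32.0 kcal/mol (less 2.9 kcal/mol), against -32.2 kcal/mol at ωB97M-V/def2-TZVP, 0.2 kcal/mol away, inside the margin.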